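Exam question: what happens to the bonds in `C[Si](C)(C)[C@H:1]1[CH:6]=[C:3](C(F)(F)F)[O:8]1>>C[Si](C)(C)/[CH:1]=[CH:6]/[C:3](C(F)(F)F)=[O:8]`, and how high is the barrier of this step?

The trimethylsilyl group sits on C1, which also carries O8 and one hydrogen, and the trifluoromethyl group sits on C3, which is bonded to O8 as well. C6 lies between C1 and C3 and bears one hydrogen. The reactant as drawn is a four-membered ring of three carbons and one oxygen. As drawn, from left to right, this step is a four-electron ring opening of a 2H-oxete. As drawn, one bond breaks: O8-C1. C3-C6 drops to a single bond. O8-C3 rises to a double bond, and C6-C1 rises to a double bond. The open points are these: how long is O8-C1 at the transition state, which atom takes up charge as it opens, how high is the climb, and where does the step end?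

The calculated path has O8-C1 measuring 1.49 Å at the reactant end of the path and then O8-C1 measuring 2.02 Å at the transition state. For the state of the bonds, the charges are IAO charges and the bond orders are of Wiberg's kind, in the IAO basis, at B3LYP-D3(BJ)/def2-SVP. How far has O8-C1 come at that point? O8-C1 stands at 47% of its change in bond order at the transition state, with a bond order of 0.51 for O8-C1. And O8-C3, C6-C1 and C3-C6? The same structure has a bond order of 1.36 for O8-C3, a bond order of 1.26 for C6-C1 and a bond order of 1.49 for C3-C6. Where between reactant and product does this structure lie? The transition state is central, and the path has a single stage.

Which end of the breaking bond takes up charge? The path carries O8 with a charge of -0.36 e at the reactant end of the path and then O8 with a charge of -0.43 e at the transition state. At the other end it carries C1 with a charge of -0.16 e at the reactant end of the path and then C1 with a charge of -0.16 e at the transition state.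

How high is the climb to the transition state? For the energies, the level is ωB97M-V/def2-TZVP//B3LYP-D3(BJ)/def2-SVP in the gas phase and the energies are given in electronic energy with zero-point energy, unless something else is named; a barrier is counted from the reactant at its lowest located minimum. The climb comes out as a barrier of 26.6 kcal/mol in electronic energy with zero-point energy above the reactant at its lowest located minimum at ωB97M-V/def2-TZVP//B3LYP-D3(BJ)/def2-SVP in the gas phase. What do other functionals give on the same geometries? With the saddle point and the minima on both sides kept as optimised at B3LYP-D3(BJ)/def2-SVP, the barrier in electronic energy with zero-point energy above the reactant at its lowest located minimum in the gas phase comes to 23.9 kcal/mol at B3LYP-D3(BJ)/def2-SVP, 22.9 kcal/mol at B3LYP-D3(BJ)/6-31G(d), 28.9 kcal/mol at ωB97X-D/def2-SVP, 26.7 kcal/mol at ωB97X-D/def2-TZVP and 26.6 kcal/mol at ωB97M-V/def2-TZVP. Does a continuum medium move this climb? Going from the gas phase to a conductor-like polarizable continuum model of acetonitrile at B3LYP-D3(BJ)/def2-SVP, in electronic energy, lowers the barrier, counted from the reactant at its lowest located minimum, by 1.6 kcal/mol. Going from the gas phase to a conductor-like polarizable continuum model of toluene at B3LYP-D3(BJ)/def2-SVP, in electronic energy, moves the barrier, counted from the reactant at its lowest located minimum, by 0.9 kcal/mol, which counts as about the same.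

Where does the step end? The calculation closes it with a reaction energy in electronic energy with zero-point energy between the separate, relaxed molecules of the two sides at ωB97M-V/def2-TZVP//B3LYP-D3(BJ)/def2-SVP in the gas phase that comes to -25.4 kcal/mol.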